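The bonds to make in `CC[N:5]=[N+:2]=[N-:9].C/[CH:6]=[CH:4]\OC(F)(F)F>>CC[N:5]1[N:2]=[N:9][C@H:6](C)[C@@H:4]1OC(F)(F)F` are N5-C4 and N9-C6. I read it the way I read any scheme on a whiteboard: N5 carries the ethyl group, N9 is the terminal nitrogen of the azide, C4 carries the trifluoromethoxy group and C6 carries the methyl group. On the product side N5 is joined to C4 and N9 to C6, so N5, N2, N9, C6 and C4 make up a ring of five atoms. N5-N2 drops to a single bond, and C4-C6 drops to a single bond.

The step drawn here, read from left to right, is a 1,3-dipolar cycloaddition of an azide to an alkene.

At the saddle point between the two sides, the reacting atoms form a ring of five atoms. That saddle point and the minima on both sides were optimised at B3LYP-D3(BJ)/def2-SVP, and every other level here is a single point on those same geometries. Two things matter to anyone planning with this pair. How high is the barrier? And how far does that number differ when the same structures are handed to another level?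

Unless something else is named, barriers are counted from the separated molecules and given in electronic energy, in the gas phase, at B3LYP-D3(BJ)/def2-SVP.

I want the differences on the table ahead of the barriers. The first comparison keeps the functional of the geometry level and swaps the basis set. Set against B3LYP-D3(BJ)/def2-SVP, B3LYP-D3(BJ)/def2-TZVP//B3LYP-D3(BJ)/def2-SVP raises the barrier, counted from the separated molecules, by 5.4 kcal/mol; both barriers are in electronic energy in the gas phase. Two levels remain, and each of them swaps functional and basis set alike. Taking them in turn, set against B3LYP-D3(BJ)/def2-SVP, M06-2X/6-31G(d)//B3LYP-D3(BJ)/def2-SVP raises the barrier, counted from the separated molecules, by 3.5 kcal/mol; both barriers are in electronic energy in the gas phase. For the remaining one, set against B3LYP-D3(BJ)/def2-SVP, ωB97X-D/def2-TZVP//B3LYP-D3(BJ)/def2-SVP raises the barrier, counted from the separated molecules, by 9.4 kcal/mol; both barriers are in electronic energy in the gas phase.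

Now for the barriers themselves, in the same order of levels, with the geometry's own level at the head. In the calculation, the barrier in electronic energy above the separated molecules in the gas phase, always with the saddle point and the minima on both sides as optimised at B3LYP-D3(BJ)/def2-SVP, comes to 13.6 kcal/mol at B3LYP-D3(BJ)/def2-SVP, 19.0 kcal/mol at B3LYP-D3(BJ)/def2-TZVP, 17.1 kcal/mol at M06-2X/6-31G(d) and 23.0 kcal/mol at ωB97X-D/def2-TZVP.

That leaves the other end of the path, the ring product against the two starting molecules. How does the product stand there? The geometry's own level has a -33.1 kcal/mol reaction energy in electronic energy between the separate, relaxed molecules of the two sides at B3LYP-D3(BJ)/def2-SVP in the gas phase. The single point with the same functional brings a -25.5 kcal/mol reaction energy in electronic energy between the separate, relaxed molecules of the two sides at B3LYP-D3(BJ)/def2-TZVP//B3LYP-D3(BJ)/def2-SVP in the gas phase. The next level in the order brings a -40.7 kcal/mol reaction energy in electronic energy between the separate, relaxed molecules of the two sides at M06-2X/6-31G(d)//B3LYP-D3(BJ)/def2-SVP in the gas phase. The final single point on these minima has a -32.8 kcal/mol reaction energy in electronic energy between the separate, relaxed molecules of the two sides at ωB97X-D/def2-TZVP//B3LYP-D3(BJ)/def2-SVP in the gas phase.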